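The diene `Br/[CH:8]=[CH:5]/[CH:4]=[CH2:2]` carries bromine on its terminus C8, and its other terminus, C2, is a methylene end; C5 and C4 stand between them. The aldehyde `Fc1cccc(C[CH:1]=[O:7])c1` has O7 double-bonded to C1, and C1 also bears a hydrogen and a benzyl arm with fluorine on its ring. Each path joins the two termini to C1 and O7, and a six-membered ring closes. The fork lies in which terminus meets which end of the carbonyl group. On the ortho paths C8-C1 and C2-O7 form, as drawn in `Br/[CH:8]=[CH:5]/[CH:4]=[CH2:2].Fc1cccc(C[CH:1]=[O:7])c1>>Fc1cccc(C[C@H:1]2[C@@H:8](Br)[CH:5]=[CH:4][CH2:2][O:7]2)c1`. On the meta paths C2-C1 and C8-O7 form, as drawn in `Br/[CH:8]=[CH:5]/[CH:4]=[CH2:2].Fc1cccc(C[CH:1]=[O:7])c1>>Fc1cccc(C[C@@H:1]2[CH2:2][CH:4]=[CH:5][C@H:8](Br)[O:7]2)c1`. In all four products C5-C4 rises to a double bond, C8-C5 and C4-C2 drop to single bonds, and C1-O7 drops to a single bond. The meta products carry O7 and bromine on the same carbon, C8; the ortho products carry bromine on C8 next to C1, which bears the benzyl arm. Each pairing comes as an endo and an exo path, four paths from the same starting structures.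

From the structures one would expect the bromine to decide the pairing. The forecaster reasoned that its lone pair would polarise the diene and make C2 the terminus that attacks C1. It expected O7 to close onto C8, where the bromine should stabilise developing positive character. The forecaster argued that the ortho pairing would join two substituted carbons with an inverted electronic match, and it expected both ortho paths to lie above both meta paths. The forecaster judged that the benzyl arm would have no orbital reason to lie over the diene, and it expected exo to be cheaper than endo in each pairing. The forecaster thought that endo ortho would bring the arm and the bromine onto the same face of neighbouring carbons. The forecaster expected that the barriers would rise in the order exo meta, endo meta, exo ortho, endo ortho.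

Here the level is ωB97M-V/def2-TZVP//B3LYP-D3(BJ)/def2-SVP in the gas phase, energies are told in electronic energy and a barrier is measured from the separated molecules, save where something else is named. The blind forecast that the barriers would rise in the order the exo meta path, the endo meta path, the exo ortho path and the endo ortho path stays open: the calculation does not settle it: in rising order of the barrier in electronic energy above the separated molecules at ωB97M-V/def2-TZVP//B3LYP-D3(BJ)/def2-SVP in the gas phase: the endo meta path, 22.8 kcal/mol, and the endo ortho path, 23.0 kcal/mol, and the exo meta path, 23.5 kcal/mol, and the exo ortho path, 23.6 kcal/mol, about the same.

The four barriers span a range of 0.8 kcal/mol between the lowest and the highest value of the barrier in electronic energy above the separated molecules at ωB97M-V/def2-TZVP//B3LYP-D3(BJ)/def2-SVP in the gas phase in the series. For the two endo paths, the barrier in electronic energy above the separated molecules at ωB97M-V/def2-TZVP//B3LYP-D3(BJ)/def2-SVP in the gas phase of the endo ortho path and that of the endo meta path lie 0.2 kcal/mol apart, which counts as about the same. The endo meta path and the endo ortho path lie too close to name a winner. Across the meta pair, the barrier in electronic energy above the separated molecules at ωB97M-V/def2-TZVP//B3LYP-D3(BJ)/def2-SVP in the gas phase of the endo meta path and that of the exo meta path lie 0.7 kcal/mol apart, which counts as about the same.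

The transition states come next: in each the reacting atoms form a ring of six atoms. By bond order is meant the Wiberg bond order in the IAO basis, by charge the IAO charge, at B3LYP-D3(BJ)/def2-SVP. On average the two forming bonds stand at 42% of their change in bond order at the transition state of the endo ortho path, and the transition state of the endo ortho path is central. On average the two forming bonds stand at 42% of their change in bond order at the transition state of the exo ortho path, and the transition state of the exo ortho path is central. On average the two forming bonds stand at 39% of their change in bond order at the transition state of the endo meta path, and the transition state of the endo meta path is early. On average the two forming bonds stand at 40% of their change in bond order at the transition state of the exo meta path, and the transition state of the exo meta path is central. Within the forming bonds of the meta paths, at the transition state of the endo meta path, C8-O7 is less advanced than C2-C1, and at the transition state of the exo meta path, C8-O7 is less advanced than C2-C1. Across the four transition states, in rising order of the synchronicity at the transition state: the endo meta path, 0.65; the exo meta path, 0.75; the endo ortho path, 0.91, and the exo ortho path, 0.93, about the same.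

For the finished rings, the calculation has a reaction energy of -30.5 kcal/mol in electronic energy between the separate, relaxed molecules of the two sides at ωB97M-V/def2-TZVP//B3LYP-D3(BJ)/def2-SVP in the gas phase on the endo ortho path. Next stands a reaction energy of -31.3 kcal/mol in electronic energy between the separate, relaxed molecules of the two sides at ωB97M-V/def2-TZVP//B3LYP-D3(BJ)/def2-SVP in the gas phase on the exo ortho path. The meta products show a reaction energy of -31.9 kcal/mol in electronic energy between the separate, relaxed molecules of the two sides at ωB97M-V/def2-TZVP//B3LYP-D3(BJ)/def2-SVP in the gas phase on the endo meta path. Beside it stands a reaction energy of -34.4 kcal/mol in electronic energy between the separate, relaxed molecules of the two sides at ωB97M-V/def2-TZVP//B3LYP-D3(BJ)/def2-SVP in the gas phase on the exo meta path.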